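Bonds to break and remake, reading off `C[C@H:3]1[C:5](=O)[O:8][CH2:7][CH:1]=[C:9]1Cl>>C/[CH:3]=[C:9](\Cl)[CH:1]=[CH2:7].O=[C:5]=[O:8]`: C3-C5 and C7-O8 break, C3-C9, C1-C7 and O8-C5 each rise to a double bond, and C9-C1 drops to a single bond. Note to self: nothing new gets joined here. Two connections are cut, and the other four changes are changes of order.

Walk the ring as drawn. Start at C3, which carries the methyl group and one hydrogen and is the one stereocentre. Next comes C5, the carbonyl carbon, then O8, the ring oxygen of the ester, then the methylene carbon C7, then C1 with its one hydrogen, then C9, which carries the chlorine and is bonded back to C3. That makes a ring of six atoms, and its one carbon-carbon double bond is C9-C1.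

The two cuts split this ring into two fragments: C5 with O8 on one side, and C3, C9, C1 and C7 on the other. C5 keeps its carbonyl oxygen and O8 stays on C5, so that fragment leaves as carbon dioxide, `O=C=O`. The four-carbon fragment opens into the chain `[CH2:7]=[CH:1]/[C:9](Cl)=[CH:3]/C`, a diene with double bonds at C3-C9 and C1-C7 and a single bond at C9-C1 between them. The chlorine stays on C9, the methyl group stays on C3, and no hydrogen moves. C7 becomes the methylene end of the chain. C3 is doubly bonded in the product, so the stereocentre is gone. The diene as drawn has a defined geometry at C3-C9 in its place, with the methyl group and the chlorine on the same side of that double bond.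

How high is the barrier to this fragmentation?

Energies are electronic, at B3LYP-D3(BJ)/def2-SVP; the barrier is counted from the minimum at the reactant end of the path; each number in a solvent rests on single points at the gas-phase geometries and is set against the gas phase; 0.5 kcal/mol or less counts as about the same. The calculation finds a barrier of 37.4 kcal/mol in the gas phase for this step. For acetonitrile, the conductor-like model lowers the barrier by 1.7 kcal/mol; SMD lowers it by 1.1 kcal/mol. For toluene, the conductor-like model lowers the barrier by 0.9 kcal/mol; SMD lowers it by 0.3 kcal/mol: the second counts as about the same as in the gas phase. In the conductor-like model the barrier comes out 0.8 kcal/mol lower in acetonitrile than in toluene. By charge is meant the IAO charge. The labelled atoms are the ring atoms C3, C5, O8, C7, C1 and C9 of the reactant as drawn: C3-C5 and C7-O8 break, C3-C9, C1-C7 and O8-C5 rise to double bonds, and C9-C1 drops to a single bond. Signs aside, the labelled atoms bear 0.26 e more charge at the transition state than at the reactant end of the path. In every 100 steps computed alike whose labelled atoms bear over 0.10 e more charge, signs aside, at the transition state, acetonitrile in the conductor-like model lowers the barrier in 64, raises it in 16 and leaves it about the same in 20: this step belongs to the 64 with the lower barrier; in SMD acetonitrile lowers this step's barrier.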